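At the reactant end of the path stands `CO[C:2]1=[N:1][C@@H:9](c2ccc(C#N)cc2)[CH2:8]1`. The molecule is built on a four-membered ring. Going round it, N1 is doubly bonded to C2, C2 is joined to C8, C8 is joined to C9, and C9 closes the ring back to N1. C2 carries a methoxy group, C8 is a methylene carbon, and C9 is a stereocentre bearing one hydrogen and a benzene ring with a cyano group in the para position.

The step to follow is `CO[C:2]1=[N:1][C@@H:9](c2ccc(C#N)cc2)[CH2:8]1>>CO[C:2](/[N:1]=[CH:9]/c1ccc(C#N)cc1)=[CH2:8]`. The step drawn here, read from left to right, is a four-electron ring opening of a 1-azetine.

Setting the two sides against each other, four bonds change. C8-C9 breaks, and the ring is lost with it. C8-C2 rises to a double bond, N1-C9 rises to a double bond, and C2-N1 drops to a single bond. The drawn product is therefore an open chain running from the methylene end C8 through C2 and N1 to C9. The methoxy group stays on C2, and the benzene ring stays on C9, which is a stereocentre no longer. The cyano group and the methoxy group have no bond among those that change. What the drawing leaves open is the shape of the path between these two structures.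

For the energies from here on, barriers are counted from the minimum at the reactant end of the path; unless something else is named they are given in electronic energy, in the gas phase, at B3LYP-D3(BJ)/def2-SVP. For the bonds, charges are IAO charges and bond orders are Wiberg bond orders in the IAO basis.

The bond to look at on the climb is C8-C9, the one ring bond that breaks. In the calculation, at 23% of the stretch of the path in which the bonds change the electronic energy at B3LYP-D3(BJ)/def2-SVP in the gas phase is 24.1 kcal/mol above the minimum at the reactant end of the path, with C8-C9 at 1.98 Å (bond order 0.76).

Where does the transition state lie? The transition state lies at 42% of the stretch of the path in which the bonds change. Judged by how far the bond changes have come, the transition state is central.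

How high does the path go? The calculation gives the step a 29.3 kcal/mol barrier in electronic energy above the minimum at the reactant end of the path at B3LYP-D3(BJ)/def2-SVP in the gas phase. Beside it stands a 34.8 kcal/mol barrier in electronic energy above the minimum at the reactant end of the path at ωB97M-V/def2-TZVP//B3LYP-D3(BJ)/def2-SVP in the gas phase.

Where on the path does C8-C9 stand in its own change? C8-C9 is half changed at 43% of the stretch of the path in which the bonds change.

Do the four bonds change in one stage or in several? Along the path the bonds change in one stage.

The atoms to look at next are again C8 and C9. On the computed path, at 51% of the stretch of the path in which the bonds change the electronic energy at B3LYP-D3(BJ)/def2-SVP in the gas phase is 28.1 kcal/mol above the minimum at the reactant end of the path, with C8-C9 at 2.25 Å (bond order 0.41). The point at 51% of that stretch is not the path's end: its energy stands 28.7 kcal/mol above the minimum at the product end of the path. The step has a reaction energy in electronic energy between the minima at the two ends of the path at B3LYP-D3(BJ)/def2-SVP in the gas phase that comes to -0.6 kcal/mol. This step's reaction energy is better taken from ωB97M-V/def2-TZVP, which on the same geometries gives +6.2 kcal/mol. In electronic energy the step is therefore uphill, not downhill.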